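How high is the barrier of this step at two kinds of calculation, and what do I allow for on a next step of its class?

Start with the groups on the reacting atoms, as they stand in the drawn reaction: `Fc1cccc([C:9]#[N+:1][S-:7])c1.CC(C)(C)[C:5]#[CH:6]>>CC(C)(C)[c:5]1[c:9](-c2cccc(F)c2)[n:1][s:7][cH:6]1`. The step drawn here, read from left to right, is a 1,3-dipolar cycloaddition of a nitrile sulfide to an alkyne.

The molecule on the left, `Fc1cccc([C:9]#[N+:1][S-:7])c1`, is a nitrile sulfide. Its carbon C9 carries a phenyl ring, and that ring has a fluorine in the meta position relative to C9. C9 is joined by a triple bond to N1, which is drawn with a positive charge. N1 is joined to S7, which is drawn with a negative charge and has no other neighbour. The partner, `CC(C)(C)[C:5]#[CH:6]`, is a terminal alkyne: C5 carries a tert-butyl group, a quaternary carbon with three methyl groups, and C6 carries one hydrogen.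

Two bonds form between these molecules. C9-C5 forms between the aryl-bearing carbon and the tert-butyl-bearing carbon of the alkyne. S7-C6 forms between the sulfur and the hydrogen-bearing carbon. C9-N1 and C5-C6 are each drawn as triple bonds in the reactants, and in the product each is a bond of the new ring, with no triple bond left. That product, `CC(C)(C)[c:5]1[c:9](-c2cccc(F)c2)[n:1][s:7][cH:6]1`, is an isothiazole: a new five-membered ring running C5, C9, N1, S7, C6 and back to C5. In it C9 bears the fluorophenyl ring, C5 the tert-butyl group and C6 its hydrogen, and the formal charges on N1 and S7 are gone.

Both barriers are electronic energies in the gas phase, counted from the separated molecules, on geometries from B3LYP-D3(BJ)/def2-SVP. 12.2 kcal/mol at B3LYP-D3(BJ)/def2-SVP, 15.6 kcal/mol at ωB97M-V/def2-TZVP: this step's barrier moves by +3.4 kcal/mol between the two. That move has a median of +3.9 kcal/mol in its class (298 steps computed alike) and runs from +3.2 kcal/mol to +5.3 kcal/mol in eight of ten: this step lies inside that span. The barrier at B3LYP-D3(BJ)/def2-SVP with the class's median added came within 1.4 kcal/mol of the barrier at ωB97M-V/def2-TZVP in eight of ten or more of these steps: allow for as much on a next step of the class. For this step too the sum came within the allowance: 16.1 kcal/mol, 0.5 kcal/mol from its barrier at ωB97M-V/def2-TZVP.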